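`Cl[C:1]([CH:3]=[C:8]=[O:4])=[O:10].C[C:9](c1ccoc1)=[O:6]>>C[C@:9]1(c2ccoc2)[O:10][C:1](Cl)=[CH:3][C:8](=[O:4])[O:6]1`

`Cl[C:1]([CH:3]=[C:8]=[O:4])=[O:10].C[C:9](c1cc(F)cc(F)c1)=[O:6]>>C[C@:9]1(c2cc(F)cc(F)c2)[O:10][C:1](Cl)=[CH:3][C:8](=[O:4])[O:6]1`

Taken from left to right as drawn, the one reaction is a [4+2] cycloaddition of an alpha-oxoketene with a carbonyl compound to a 1,3-dioxin-4-one and so is the other.

Same in both: the alpha-oxoketene on the left-hand side. C1 carries chlorine and the carbonyl oxygen O10, and it is joined to C3, which is the ketene carbon bonded to C8, with O4 on C8. Its partner on the left is a methyl ketone with the carbonyl pair C9 and O6. The right-hand side of each reaction is one molecule holding a six-membered ring, which runs C9, O10, C1, C3, C8, O6 and back to C9.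

Two bonds are new on the right: O10-C9 forms, and C8-O6 forms. No link between two atoms is gone; what is gone are double bonds. C9-O6 drops to a single bond, O10-C1 drops to a single bond, and C3-C8 drops to a single bond. C1-C3 rises to a double bond.

The one changed group sits directly on C9, an atom whose bonds change, on both sides of the reaction. On the left C9 is the ketone carbon; on the right it is the ring carbon between O6 and O10. In the 3-furyl member the group is a furan ring, attached through a ring carbon one atom removed from the ring oxygen. In the 3,5-difluorophenyl member it is a benzene ring, with its two fluorines further off, on the carbons meta to the attachment point.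

Which member has the lower, that is the more negative, reaction energy is said only for differences above 1.0 kcal/mol; neither the kind of energy nor the medium changes: each number is an electronic reaction energy in the gas phase; either member's reaction energy is a difference between the separate, relaxed molecules of the two sides: right-hand side less left-hand side; the four numbers rest on the structures optimised at B3LYP-D3(BJ)/def2-SVP.

At B3LYP-D3(BJ)/def2-SVP the reaction energy of the 3-furyl member is -16.4 kcal/mol and that of the 3,5-difluorophenyl member -17.5 kcal/mol, so that the 3,5-difluorophenyl member lies 1.1 kcal/mol lower.

The 3-furyl member's reaction energy at ωB97M-V/def2-TZVP amounts to -17.8 kcal/mol, the 3,5-difluorophenyl member's to -18.8 kcal/mol; with a difference of 1.0 kcal/mol no lower member is named.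

Run the 3,5-difluorophenyl member's reaction forwards and the 3-furyl member's backwards, on paper: the energy of that exchange is the 3,5-difluorophenyl member's reaction energy less the 3-furyl member's.

From B3LYP-D3(BJ)/def2-SVP to ωB97M-V/def2-TZVP, -1.4 kcal/mol is the shift of the 3-furyl member's reaction energy and -1.3 kcal/mol that of the 3,5-difluorophenyl member's; the difference reads -1.1 kcal/mol at B3LYP-D3(BJ)/def2-SVP and -1.0 kcal/mol at ωB97M-V/def2-TZVP and so changes by 0.1 kcal/mol.

In this class, where 824 pairs of 468 reactions are counted, the median sizes are 1.3 kcal/mol for the shift of a reaction energy and 0.6 kcal/mol for the change of a difference; in eight pairs out of ten the change stays at 1.4 kcal/mol or less; a lower member can be named at B3LYP-D3(BJ)/def2-SVP in 551 pairs: at ωB97M-V/def2-TZVP the same member is lower in 472, the other in 1, and the call is too close in 78; this pair is part of that count.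

For a pair of the class that was not counted, the difference at B3LYP-D3(BJ)/def2-SVP is kept as the estimate at ωB97M-V/def2-TZVP, with 1.4 kcal/mol either way covering eight cases out of ten; in 472 of the 551 ranked pairs the lower member stays the same; one reaction energy alone shifts by 1.3 kcal/mol in the median, at least double the 0.6 kcal/mol of a difference; what is measured is the change of level, not the error of either level.

This pair's own difference changes by 0.1 kcal/mol between the two settings, within the rule's 1.4 kcal/mol; and a ranking is possible at B3LYP-D3(BJ)/def2-SVP (the 3,5-difluorophenyl member lower) but not at ωB97M-V/def2-TZVP.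

How often such an estimate holds was counted on some computed cases of the class; for further cases it may hold less often.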